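`CC[C@@:9]1(C(F)(F)F)[CH2:4][C:6](=O)[O:8]1>>CC[C:9](C(F)(F)F)=[O:8].O=[C:6]=[CH2:4]`

`CC[C@@:9]1(c2cc(F)cc(F)c2)[CH2:4][C:6](=O)[O:8]1>>CC[C:9](c1cc(F)cc(F)c1)=[O:8].O=[C:6]=[CH2:4]`

One class holds both reactions shown: taken from left to right as drawn, either one is a [2+2] cycloreversion of a beta-lactone to a ketene and a carbonyl compound.

The single change between the two structures is the group on C9: the trifluoromethyl member has a trifluoromethyl group there, the 3,5-difluorophenyl member a 3,5-difluorophenyl group. On the left-hand side of each reaction stands one molecule, with a four-membered ring of C9, C4, C6 and O8. In that ring, C6 is the carbonyl carbon, O8 is the ring oxygen linking C6 to C9, and C4 is a methylene carbon between C6 and C9. On the right-hand side of each reaction stand two molecules. One is a ketone, with C9 as its carbonyl carbon and O8 as its carbonyl oxygen. The other is ketene, in which C4 is the methylene end and C6 the carbon that bears the oxygen; it carries neither of the two groups. Two bonds of the ring break in both reactions: C4-C9 and O8-C6. The right-hand side has two double bonds that the left-hand side lacks: C4-C6 rises to a double bond, and C9-O8 rises to a double bond. In each member the changed group is bonded directly to C9, one of the atoms whose bonds change. On the left-hand side it stands on the ring carbon bonded to C4 and O8. On the right-hand side it stands on the carbonyl carbon of the ketone.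

Which member has the lower, that is the more negative, reaction energy is said only for differences above 1.0 kcal/mol; structures are not part of the comparison: reactants and products are those optimised at B3LYP-D3(BJ)/def2-SVP for both levels; only the level changes; the reaction energies stay electronic and in the gas phase; one definition serves both members: right-hand side less left-hand side, taken between the separate, relaxed molecules of the two sides.

The trifluoromethyl member has a reaction energy of 33.0 kcal/mol at B3LYP-D3(BJ)/def2-SVP, the 3,5-difluorophenyl member one of 26.3 kcal/mol, so that the 3,5-difluorophenyl member lies 6.7 kcal/mol lower.

For the reaction energy at ωB97M-V/def2-TZVP the calculation returns 33.1 kcal/mol for the trifluoromethyl member and 27.8 kcal/mol for the 3,5-difluorophenyl member: the 3,5-difluorophenyl member is lower in reaction energy by 5.3 kcal/mol.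

The difference, the 3,5-difluorophenyl member's reaction energy less the trifluoromethyl member's, is what a formal exchange would cost or give: the 3,5-difluorophenyl member's reaction forwards together with the trifluoromethyl member's backwards.

Putting ωB97M-V/def2-TZVP in place of B3LYP-D3(BJ)/def2-SVP shifts the trifluoromethyl member's reaction energy by +0.1 kcal/mol and the 3,5-difluorophenyl member's by +1.5 kcal/mol; that takes the difference from -6.7 kcal/mol to -5.3 kcal/mol: a change of 1.4 kcal/mol.

For this class the count runs over 170 pairs, which draw on 138 reactions: a reaction energy shifts by 1.0 kcal/mol in the median, a difference by 0.8 kcal/mol (sizes only); eight in ten differences change by 1.4 kcal/mol at most; of 136 pairs with a lower member at B3LYP-D3(BJ)/def2-SVP, that member is still the lower at ωB97M-V/def2-TZVP in 126, the other one in none, and the call is too close in 10; this pair is part of that count.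

Looking ahead to the next pair of this class, the difference at ωB97M-V/def2-TZVP can be put equal to the one at B3LYP-D3(BJ)/def2-SVP, a rule that is off by 1.4 kcal/mol or less eight times out of ten; in 126 of the 136 ranked pairs the lower member stays the same; single reaction energies are shifted more, but less than twice as much: 1.0 kcal/mol against 0.8 kcal/mol in the median; agreement between the two settings is counted; the accuracy of either level is a separate matter.

Held against that rule, this pair's difference changes by 1.4 kcal/mol, within the rule's 1.4 kcal/mol; the 3,5-difluorophenyl member stays the lower member, at B3LYP-D3(BJ)/def2-SVP and at ωB97M-V/def2-TZVP.

How often such an estimate holds was counted on some computed cases of the class; for further cases it may hold less often.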